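In `C=[C:9]([CH:4]=O)[CH3:3]>>C=[C:9]=[CH2:3].O=[CH2:4]`, C4-H3 forms, C3-H3 breaks and C9-C4 breaks. A class here gathers steps in which the same bonds change; in this step a carbon-hydrogen bond forms, a carbon-carbon bond breaks, a carbon-hydrogen bond breaks and a carbon-carbon single bond becomes a double bond; its fellow members are steps that start from one molecule, from two public data sets, recomputed here. Of a structure only the changing bonds, and which of them have an atom in common, decide on membership; 10 non-hydrogen atoms is the largest member's size. The reactant is methacrolein, a single molecule of four carbons and one oxygen. It is an aldehyde whose carbonyl carbon, C4, bears one hydrogen and the oxygen and is joined by a single bond to C9. C9 is an alkene carbon: it carries an unlabelled terminal methylene through a double bond and has a single bond to C3, the carbon of a methyl group. H3 is one of the three hydrogens on C3. In the step H3 passes from C3 to C4. C3-C9, a single bond in the reactant, rises to a double bond. At the saddle point the reacting atoms C3, H3, C4 and C9 form a ring of four atoms. Two molecules leave the step. One is allene, in which C9 now bears a double bond to C3 and a double bond to the methylene carbon, and C3 bears two hydrogens. The other is formaldehyde, in which C4 now bears the former H3 as its second hydrogen. The geometries come from B3LYP-D3(BJ)/def2-SVP; the barriers, electronic energies in the gas phase, count from the minimum at the reactant end of the path. This step's barrier reads 94.0 kcal/mol at B3LYP-D3(BJ)/def2-SVP and 96.5 kcal/mol at ωB97M-V/def2-TZVP, a move by +2.5 kcal/mol. Among the 309 steps of its class computed alike the median move is +2.7 kcal/mol; between +0.1 kcal/mol and +5.4 kcal/mol lie eight of ten: this step lies inside that span. The barrier at B3LYP-D3(BJ)/def2-SVP with the class's median added came within 2.7 kcal/mol of the barrier at ωB97M-V/def2-TZVP in eight of ten or more of these steps: allow for as much on a next step of the class. Left as it stands, this step's 94.0 kcal/mol at B3LYP-D3(BJ)/def2-SVP lies 2.5 kcal/mol from its barrier at ωB97M-V/def2-TZVP; adding the median gives 96.7 kcal/mol and leaves 0.2 kcal/mol: within the allowance. This step belongs to the 309 steps counted.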